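`[CuH:5]<-1(<-[C:4]2N(C)C(C)=C(N2C)C)<-[CH:2](CSc2nsc(NC(Nc3ccc(cc3)Cl)=O)n2)=[CH2:3]1`

Next to the copper Cu5 sit a hydride H5, the ring carbon C4 and the alkene C2-C3, held side-on: `[CuH:5]<-1(<-[C:4]2N(C)C(C)=C(N2C)C)<-[CH:2](CSc2nsc(NC(Nc3ccc(cc3)Cl)=O)n2)=[CH2:3]1>>[Cu:5]([C@@H:2](CSc1nc(NC(Nc2ccc(cc2)Cl)=O)sn1)[CH3:3])<-[C:4]1N(C)C(=C(C)N1C)C`

In the starting complex Cu5 holds a tetramethyl imidazolylidene carbene. On C2 hangs a thioether arm leading to a thiadiazole ring, which bears a chlorophenyl urea, while C3 is the terminal carbon of the alkene. As drawn, the step is an insertion of an alkene into a copper-hydrogen bond that leaves copper on the inner carbon. By the drawing, C3-H5 forms, and Cu5-H5 and Cu5-C3 break.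

Before trusting the picture, I put a few questions to it. Which alkene carbon keeps the copper? The drawing puts Cu5 on C2. The direction of addition was set by the drawing and not found by the calculation, and the direction with Cu5 on C3 is not told here. Does the hydride have another target on this molecule, say the urea? Whether the hydride would take another group of the molecule first was not examined. Which spin state does the complex take? The complex was taken as a singlet throughout.

Both energies and geometries rest on a neural network potential named OrbMol v2; OrbMol v2 approximates ωB97M-V/def2-TZVPD; a small network taught at that level on similar steps corrected geometries and energies alike.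

Now follow H5 between its two partners. Cu5-H5 is 1.57 Å before the step and 1.60 Å at the transition state. At the saddle point C3-H5 is 1.59 Å, after the step 1.10 Å. Next come the copper and the terminal carbon. Before the step Cu5-C3 is 2.01 Å, at the transition state 2.01 Å, after the step 2.89 Å. The alkene carbons are worth a look too. Before the step C2-C3 is 1.39 Å, at the saddle point 1.45 Å, after the step 1.53 Å. In the product C3 is a methyl group. After the step Cu5-C2 reads 1.95 Å. The carbene stays on the copper throughout. Cu5-C4 is 1.92 Å in the transition state and 1.93 Å after the step.

Gas-phase electronic energy is meant, measured from the first minimum. The hydride transfer has a barrier of 13.3 kcal/mol. A single initial conformer lies behind the barrier. The product faces an activation barrier of 33.1 kcal/mol for the way back. The step ends 19.8 kcal/mol below its start. Zero-point energy is left out of the electronic energies, while a hydrogen moves in this step.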